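`FC(F)(F)[C:1]#[N+:6][S-:8].FC(F)(F)/[N:5]=[CH:4]/c1ccccc1`

Which bonds between C1, N6, S8, C4 and N5 have to be made, and which broken, in `FC(F)(F)[C:1]#[N+:6][S-:8].FC(F)(F)/[N:5]=[CH:4]/c1ccccc1>>FC(F)(F)[C:1]1=[N:6][S:8][C@H:4](c2ccccc2)[N:5]1C(F)(F)F`?

As drawn, from left to right, this step is a 1,3-dipolar cycloaddition of a nitrile sulfide to an imine.

The drawing settles this. C1-N5 forms and S8-C4 forms: two new bonds, each joining an atom of the nitrile sulfide to an atom of the imine. No bond breaks.

What does each partner bring to those bonds? The nitrile sulfide is a short open chain. C1 carries a trifluoromethyl group and a triple bond to N6, and N6 is bonded to the terminal S8. N6 bears a formal positive charge and S8 a formal negative charge. In the imine, N5 and C4 share a double bond. N5 carries a second trifluoromethyl group, while C4 carries a hydrogen and a phenyl ring.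

What stands on the right side of the arrow? One uncharged molecule holds all the atoms of both partners, and it contains a five-membered ring. Its members run C1, N6, S8, C4, N5 and back to C1.

How do the drawn bonds at these atoms look in that ring? C1-N6 is drawn as a double bond on this side, and N5-C4 drops to a single bond. N5 has three single bonds, to C1, to C4 and to its trifluoromethyl group. C4 has four different neighbours, S8, N5, the hydrogen and the phenyl ring, and it is drawn as a stereocentre with a defined configuration.

A reaction energy is the difference between the separate, relaxed molecules of the two sides; all energies are electronic energies in the gas phase; the two levels differ in how the energy is computed, not in the structures: the geometries are those of B3LYP-D3(BJ)/def2-SVP.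

The reaction energy of this step is -39.7 kcal/mol at B3LYP-D3(BJ)/def2-SVP, -33.1 kcal/mol at B3LYP-D3(BJ)/def2-TZVP, a shift of +6.6 kcal/mol.

Over 69 counted steps of this class, the median shift is +5.1 kcal/mol and eight of ten fall between +3.6 kcal/mol and +6.6 kcal/mol; this step, one of those counted, lies at the upper end of that span.

On a further step of the class, add 5.1 kcal/mol to its reaction energy at B3LYP-D3(BJ)/def2-SVP to estimate the one at B3LYP-D3(BJ)/def2-TZVP, with a margin of 1.5 kcal/mol, as far as that span reaches from the median; that margin is on the change of level alone.

Worked on this step, -39.7 kcal/mol plus 5.1 kcal/mol makes -34.6 kcal/mol, against -33.1 kcal/mol at B3LYP-D3(BJ)/def2-TZVP; the two values lie 1.5 kcal/mol apart, inside the margin. This step's reaction energy is better taken from ωB97M-V/def2-TZVP, which on the same geometries gives -46.3 kcal/mol.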